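Which bonds have to be made and broken in `O=[c:7]1[o:1][n:5][c:3](-[c:2]2ccc(-c3ccccc3F)nc2)[o:6]1>>O=[C:7]=[O:1].Fc1ccccc1-c1cc[c:2]([N:5]=[C:3]=[O:6])cn1`, and what does the barrier of this step come to?

As drawn, from left to right, this step is a loss of carbon dioxide from a dioxazolone to an isocyanate (the Lossen type).

One bond has to be made, C2-N5, and three have to be broken: C2-C3, N5-O1 and C7-O6. Start with the reactant. Its five-membered ring runs C7, O1, N5, C3, O6 and back to C7. C7 is a carbonyl carbon: it carries an oxygen outside the ring and is bonded to both ring oxygens, O1 and O6. O1 is bonded to N5, and N5 is joined to C3. C3 bears O6 and the substituent, which is attached through C2.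

C2 is a carbon of a pyridine ring. Going round that ring from C2, there are two unsubstituted carbons, then a carbon bearing a phenyl ring with fluorine on an ortho carbon, then the pyridine nitrogen, then a third unsubstituted carbon that closes back onto C2. C2 is the one labelled atom of the pyridine ring, and neither the pyridine nitrogen nor the fluorophenyl ring carries a label.

Now the changes. C2-C3 breaks and C2-N5 forms, so the pyridine carbon C2 bears nitrogen where it bore carbon. N5-O1 breaks and C7-O6 breaks, which opens the ring at two places and frees C7 with O1 and its outer oxygen as carbon dioxide; O1-C7 rises to a double bond. C3-O6 also rises to a double bond, and the new isocyanate group has N5 bearing C2 and joined to C3, with C3 bearing O6.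

Both barriers count from the reactant at its lowest located minimum, at B3LYP-D3(BJ)/def2-SVP in the gas phase, with geometries and harmonic frequencies of that level; in this class one molecule passes through the saddle point. Zero-point energy is what a molecule's vibrations keep at absolute zero; a barrier takes in its change from starting point to saddle point. In electronic energy 41.9 kcal/mol, with zero-point energy 38.7 kcal/mol: this reaction's correction comes to -3.2 kcal/mol. 233 reactions of the class are counted: their median correction is -3.2 kcal/mol, and four of five run from -3.3 kcal/mol to -3.0 kcal/mol. For a further reaction of the class: its electronic barrier less 3.2 kcal/mol, margin 0.2 kcal/mol: enough in at least four of five counted reactions. For this reaction the median correction gives 38.7 kcal/mol, the computed barrier 38.7 kcal/mol: a gap of 0.0 kcal/mol, inside the margin.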